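`Br[C:9]([CH:5]=[CH2:7])=[CH2:1].COC(=O)[C:3](Br)=[CH2:2]`

Six atoms make up the ring in which the bonds change at the transition state: C1, C9, C5 and C7 of one molecule, and C2 and C3 of the other. The shape of that transition state is exo, with the ester's carbonyl group s-cis to the C2-C3 double bond. The four-carbon molecule is `Br[C:9]([CH:5]=[CH2:7])=[CH2:1]`, a butadiene with a bromine atom on an inner carbon. Its chain runs from the methylene end C1 through C9, which holds the bromine, and through C5, which holds one hydrogen, to the second methylene end, C7. Double bonds join C1 to C9 and C5 to C7, and a single bond joins C9 to C5. The second molecule is `COC(=O)[C:3](Br)=[CH2:2]`, a methyl ester. Its double bond joins the methylene end C2 to C3. C3 holds two groups: a bromine atom and the ester group, attached through its carbonyl carbon. Neither C3 nor C9 carries a hydrogen.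

In this step, C7-C3 forms and C1-C2 forms, joining the two ends of the four-carbon chain to the two carbons of the second molecule. C5-C9 rises to a double bond. C7-C5, C9-C1 and C3-C2 each drop to a single bond.

The product is `COC(=O)[C@@:3]1(Br)[CH2:7][CH:5]=[C:9](Br)[CH2:1][CH2:2]1`, a cyclohexene. Its ring has six members and runs from C3 through C7, C5, C9, C1 and C2 back to C3. C1, C2 and C7 are ring methylene groups. The ring double bond stands between C5 and C9, with the hydrogen on C5 and the bromine atom on C9. C3 holds its bromine atom and the ester group, and it is drawn with a defined configuration. C3 and C9 lie across the ring from each other, with two ring atoms between them on either side.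

For this reaction's class there is a card, counted over 38 reactions that we computed ourselves; as drawn, each is a Diels-Alder reaction, and each has a path that joins its two ends; all of them are computed here along the path that puts the dienophile's carbonyl, cyano or nitro group exo (away from the diene's inner carbons) and places the carbon that bears it 1,4 to the diene's substituted carbon on the new ring, and pair a 2-substituted open-chain diene with a 1,1-disubstituted alkene. At ωB97M-V/def2-TZVP//B3LYP-D3(BJ)/def2-SVP in the gas phase, all energies are electronic; a barrier counts from the separated molecules. On the card the middle eight tenths of the barriers run from 14.9 kcal/mol to 18.5 kcal/mol, around a median of 16.8 kcal/mol. Tried on its own members, each left out in turn, the median of the others misses the calculated barrier by 1.4 kcal/mol on the mean; 82% of these estimates lie within two kcal/mol. Left out in its turn, this reaction is given 16.6 kcal/mol. Computed for this reaction itself, the barrier is 17.0 kcal/mol. Among the card's barriers this one lies inside the span that holds eight of ten. The estimate missed by 0.4 kcal/mol, too low; that is smaller than the card's mean error of 1.4 kcal/mol. At the saddle point, C7-C3: between 2.51 Å and 2.79 Å in eight of ten of the card's reactions, 2.62 Å by the card's estimate, 2.61 Å in the calculation; C1-C2: between 1.99 Å and 2.09 Å in eight of ten of the card's reactions, 2.04 Å by the card's estimate, 2.03 Å in the calculation. As judged by how far its bonds have changed, the saddle point is early.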